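What could the forecaster see, and what stayed hidden? It saw the structures, the bonds that change, the level and the medium. No number from the calculation reached it. A drawing gives connections and holds no energies, so the drawing has to come before anything else. The step is `CC(=O)c1ccc([C:3](=[O:9])[CH:1]=[C:7]=[O:10])cc1.CO[C:5]#[CH:8]>>CO[c:5]1[c:7](=[O:10])[cH:1][c:3](-c2ccc(C(C)=O)cc2)[o:9][cH:8]1`.

The step drawn here, read from left to right, is a [4+2] cycloaddition of an alpha-oxoketene with an alkyne to a 4H-pyran-4-one.

Partner A is `CC(=O)c1ccc([C:3](=[O:9])[CH:1]=[C:7]=[O:10])cc1`, which bears C1, C3, C7, O9 and O10, and partner B is `[CH:8]#[C:5]OC`, which bears C5 and C8.

Which atoms are bonded to which? In partner A, C3 carries O9 and the acetylphenyl group, and it is joined to C1. C1 is joined to C7, and C7 carries O10. In partner B, C5 carries the methoxy group and C8 is the terminal carbon. Two bonds form, O9-C8 and C7-C5. The product is a six-membered ring. C3-C1 gains double-bond character, while O9-C3 drops to a single bond, C1-C7 drops to a single bond and C8-C5 drops from a triple to a double bond.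

A forecast from structures alone has to settle three things: how long the forming bonds are at the saddle point, how far along the path that point lies, and how much energy it takes to reach it. The forecaster reasoned that C7 was strongly electrophilic and that O9 was the nucleophilic end of the four-atom unit. It reasoned that the methoxy group would push electron density onto C8 and leave C5 relatively poor. The forecaster concluded that the best polar pairing would join C8 to C7 and O9 to C5. The forecaster judged that the drawn step paired the atoms the other way. The forecaster expected the lost stabilisation to raise the barrier. The forecaster pictured a central transition state with both forming bonds still long. It reasoned that C7-C5 would stay longer than O9-C8 because a carbon-oxygen bond would be shorter and the oxygen end would close in more tightly.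

What has to be known is the geometry of the saddle point itself. Take the carbon-oxygen contact. The optimised structure has an O9-C8 distance of 2.18 Å at the transition state. The forecast of 2.05 Å for O9-C8 is 0.13 Å shorter than the calculated value and counts as a hit.

The carbon-carbon contact remains: the same structure carries a C7-C5 distance of 2.10 Å. The forecast of 2.20 Å for C7-C5 is 0.10 Å longer than the calculated value and counts as a hit. But the guess that C7-C5 would stay longer than O9-C8 does not hold: C7-C5 is the shorter contact at the transition state.

What are those distances to be measured against? The finished bonds stand at an O9-C8 distance of 1.36 Å at the product end of the path and a C7-C5 distance of 1.49 Å.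

Is there one saddle between the two ends? The path has a single stage, and its saddle point has a single imaginary frequency of 444i cm-1. Which of the two contacts moves in that mode? O9-C8 makes up 24% of the stretching of the two forming bonds in the imaginary mode, and C7-C5 makes up 76% of the stretching of the two forming bonds in the imaginary mode.

How much bond stands at those distances? That takes bond orders, and the bond orders are of Wiberg's kind, in the IAO basis and the charges are IAO charges, at B3LYP-D3(BJ)/def2-SVP. The forming pair shows an O9-C8 bond order of 0.20 at the transition state and a C7-C5 bond order of 0.31. Inside partner A the calculation has a C3-C1 bond order of 1.23, an O9-C3 bond order of 1.57 and a C1-C7 bond order of 1.42. The two remaining bonds stand at a C8-C5 bond order of 2.32 and a C7-O10 bond order of 1.97.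

How far have the forming bonds come along their own way? O9-C8 has made 18% of its change in bond order, and C7-C5 has made 31% of its change in bond order. On average the two forming bonds stand at 25% of their change in bond order. Their balance comes out as a synchronicity of 0.74 at the transition state. Now the look of the transition state. The blind forecast that the transition state would be central does not hold: the transition state is early.

That leaves the questions of energy, and each answer needs a stated convention. Unless something else is named, an energy here is an electronic energy at ωB97M-V/def2-TZVP on geometries from B3LYP-D3(BJ)/def2-SVP in the gas phase, and a barrier is counted from the separated molecules.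

What separates the two ends of the step? The calculation has a reaction energy in electronic energy between the separate, relaxed molecules of the two sides at ωB97M-V/def2-TZVP//B3LYP-D3(BJ)/def2-SVP in the gas phase that comes to -60.3 kcal/mol.

Which partner feeds which on the way there? The gap from the HOMO of partner A to the LUMO of partner B at B3LYP-D3(BJ)/def2-SVP, 8.5 eV, is larger than the gap from the HOMO of partner B to the LUMO of partner A at B3LYP-D3(BJ)/def2-SVP, 4.1 eV. Partner B has given up 0.13 e of charge at the transition state, and partner A has taken up 0.13 e of charge at the transition state.

What does it cost to bend the two molecules into their shapes at the saddle point? The electronic distortion energy of partner A at B3LYP-D3(BJ)/def2-SVP in the gas phase, 15.9 kcal/mol, is larger than that of partner B, 12.2 kcal/mol. Against that cost stands an electronic interaction energy of -11.0 kcal/mol between the two distorted partners at the transition state at B3LYP-D3(BJ)/def2-SVP in the gas phase. The 15.9 kcal/mol of electronic energy to distort partner A, the 12.2 kcal/mol of electronic energy to distort partner B and the electronic interaction energy of -11.0 kcal/mol between them add up to the barrier of 17.1 kcal/mol in electronic energy above the separated molecules at B3LYP-D3(BJ)/def2-SVP in the gas phase.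

One number is still owed: how high is the climb under the convention named above? The answer is a barrier of 25.2 kcal/mol in electronic energy above the separated molecules at ωB97M-V/def2-TZVP//B3LYP-D3(BJ)/def2-SVP in the gas phase. The blind forecast of 24.0 kcal/mol for the barrier in electronic energy above the separated molecules at ωB97M-V/def2-TZVP//B3LYP-D3(BJ)/def2-SVP in the gas phase lies 1.2 kcal/mol under the calculated value and counts as a hit.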